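`F/[CH:9]=[CH:2]/[CH:4]=[CH2:1].O=C[CH:5]=[CH2:6]`

All four members start from the same diene, `F/[CH:9]=[CH:2]/[CH:4]=[CH2:1]`, whose fluorine sits on the terminal carbon C9, while the other terminus, C1, is an unsubstituted methylene end. The partner is in each case a vinyl compound. Its inner alkene carbon, C5, bears a carbonyl group, and its outer carbon, C6, is a methylene end. Two new bonds form, C1-C5 and C9-C6, and the reacting atoms make a ring of six atoms at the transition state. C4-C2 rises to a double bond, and C1-C4, C2-C9 and C5-C6 drop to single bonds. In the formyl product, `O=C[C@H:5]1[CH2:1][CH:4]=[CH:2][C@H:9](F)[CH2:6]1`, C6 stands between the fluorine-bearing C9 and the substituted C5.

What varies is the group on C5. The formyl member, `[CH2:6]=[CH:5]C=O`, has a hydrogen on the carbonyl carbon. The other three have a nitrogen there: the carbamoyl member, `[CH2:6]=[CH:5]C(N)=O`, with no methyl group on nitrogen; the dimethylcarbamoyl member, `[CH2:6]=[CH:5]C(=O)N(C)C`, with two; and the methylcarbamoyl member, `[CH2:6]=[CH:5]C(=O)NC`, with one. As drawn, the series thus falls into one member with hydrogen and three with nitrogen. The atoms that vary all lie outside the ring that closes, on the far side of the carbonyl carbon from C5.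

From the structures alone, one would expect the group on C5 to act through the pull of its carbonyl on the alkene. The forecaster reasoned that the barrier would depend mainly on how electron-poor the alkene was. A formyl group should pull hardest, since its hydrogen would give nothing back to the carbonyl. The forecaster expected that an amide nitrogen would donate its lone pair into the carbonyl and weaken that pull. Methyl groups on nitrogen should make the lone pair a better donor, and they should also take up room around the carbonyl. The forecaster judged that the barriers would rise from the formyl member through the carbamoyl and methylcarbamoyl members to the dimethylcarbamoyl member.

What follows is electronic energy at ωB97M-V/def2-TZVP on geometries from B3LYP-D3(BJ)/def2-SVP in the gas phase wherever nothing else is named, with each barrier counted from the separated molecules. The four barriers come next. The blind forecast that the barriers would rise in the order the formyl member, the carbamoyl member, the methylcarbamoyl member and the dimethylcarbamoyl member does not hold: in rising order of the barrier in electronic energy above the separated molecules at ωB97M-V/def2-TZVP//B3LYP-D3(BJ)/def2-SVP in the gas phase: the dimethylcarbamoyl member, 15.7 kcal/mol; the carbamoyl member, 16.8 kcal/mol, and the methylcarbamoyl member, 16.9 kcal/mol, and the formyl member, 17.7 kcal/mol, about the same. Across the four members, the calculation finds a range of 2.0 kcal/mol between the lowest and the highest value of the barrier in electronic energy above the separated molecules at ωB97M-V/def2-TZVP//B3LYP-D3(BJ)/def2-SVP in the gas phase in the series.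

What else changes from member to member? Reaction energies are the plainest place to look. In rising order of the reaction energy in electronic energy between the separate, relaxed molecules of the two sides at ωB97M-V/def2-TZVP//B3LYP-D3(BJ)/def2-SVP in the gas phase: the dimethylcarbamoyl member, -50.7 kcal/mol; the methylcarbamoyl member, -49.6 kcal/mol, and the carbamoyl member, -49.5 kcal/mol, about the same; the formyl member, -47.5 kcal/mol.

Now the geometry of the saddle points, taking one new bond at a time. In rising order of the length of C1-C5 at the transition state: the carbamoyl member, 2.40 Å, and the methylcarbamoyl member, 2.40 Å, and the dimethylcarbamoyl member, 2.42 Å, about the same; the formyl member, 2.51 Å. For C9-C6, the optimised structures have C9-C6 measuring 2.06 Å at the transition state of the formyl member and C9-C6 measuring 2.08 Å at the transition state of the dimethylcarbamoyl member. For the remaining two, the calculation has C9-C6 measuring 2.11 Å at the transition state of the carbamoyl member and C9-C6 measuring 2.11 Å at the transition state of the methylcarbamoyl member.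

Distances can be set beside the electronic description of the same points. Charges are IAO charges and bond orders are Wiberg bond orders in the IAO basis, at B3LYP-D3(BJ)/def2-SVP. The transition state is early in all four members. C1-C5 has made 25% of its change in bond order at the transition state of the formyl member, and C9-C6 has made 43% of its change in bond order. C9-C6 is further along than C1-C5 at the transition state of the formyl member. The three members with nitrogen have their own values. C1-C5 has made 29% of its change in bond order at the transition state of the carbamoyl member, and C9-C6 has made 40% of its change in bond order. C1-C5 has made 29% of its change in bond order at the transition state of the dimethylcarbamoyl member, and C9-C6 has made 42% of its change in bond order. C1-C5 has made 29% of its change in bond order at the transition state of the methylcarbamoyl member, and C9-C6 has made 40% of its change in bond order.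

The last quantity is the charge on the two diene termini, beginning with the fluorine-bearing end. The computed structures carry 0.19 e on C9 at the transition state of the formyl member and 0.19 e on C9 at the transition state of the dimethylcarbamoyl member. The remaining pair carries 0.19 e on C9 at the transition state of the carbamoyl member and 0.19 e on C9 at the transition state of the methylcarbamoyl member. At the methylene terminus, the calculation places -0.26 e on C1 at the transition state of the formyl member and -0.27 e on C1 at the transition state of the dimethylcarbamoyl member. The remaining pair there has -0.26 e on C1 at the transition state of the carbamoyl member and -0.27 e on C1 at the transition state of the methylcarbamoyl member.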